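The forecaster had the drawn structures, the bonds that change and the setting of the calculation, and it saw none of the calculated numbers. The drawing was this: `c12ccc(cc2n(c(-c2ccccc2)c1C1CCCC1)CC(=O)[C@@H]1C[C@@H](N(C)C)C[N:4]1CCC[CH2:9][Br:5])C(O)=O>>C1[N+:4]2([CH2:9]CC1)[C@H](C(=O)Cn1c(-c3ccccc3)c(C3CCCC3)c3ccc(C(O)=O)cc13)C[C@@H](N(C)C)C2.[Br-:5]`. As drawn, the step is a displacement of bromide by an amine of the same chain, which closes a ring. On the left, the nitrogen N4 carries a chain of four carbons, and C9 at the tip of that chain bears the bromine. The ring that closes has five members. N4-C9 forms and C9-Br5 breaks. The reactant is neutral, while the product has a positive N4 and a separate bromide anion.

The forecaster reasoned that making a cation and an anion with nothing nearby to absorb the charge would make the barrier costly. It reasoned that holding the nitrogen close to C9 should help. It judged the nitrogen a reasonably strong donor. It also thought bromide a good leaving group. It expected the bent angle at C9 to cost some energy. It concluded with one figure for the barrier. The forecaster expected a late transition state because charge separation would be uphill. It expected bromide to have to move a good distance from C9, so C9-Br5 should be clearly stretched. It expected N4-C9 to be fairly short at that point, though clearly longer than a finished ammonium bond.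

The neural network potential OrbMol v2 yielded the energies and coordinates. For the energies here, numbers mean gas-phase electronic energy, measured from the minimum on the reactant side, unless noted.

The ring closure has a barrier that comes to 22.5 kcal/mol. The blind forecast of 23.0 kcal/mol for the barrier ended up 0.5 kcal/mol too high. For the balance of the whole step, the computation gives a -6.3 kcal/mol reaction energy between the minima at either end, the products staying together as an ion pair. The guess that the charge-separating step would be uphill did not hold for this ion pair at this level. The barrier comes from a single starting conformer.

Now for the geometry, beginning at the bromine. The reactant has C9-Br5 of length 1.96 Å at the reactant end. The computed saddle point shows C9-Br5 of length 2.53 Å in the transition state. The forecast of 2.55 Å for C9-Br5 ended up 0.02 Å too long.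

To put figures on the two bonds at that saddle point, GFN2-xTB yielded the bond orders, of Wiberg's kind. The bromine side carries a C9-Br5 bond order of 0.55 at the transition state. The nitrogen side carries an N4-C9 bond order of 0.32.

That leaves the distance at the nitrogen. The product has an N4-C9 length of 1.53 Å at the end of the path. The computed saddle point has N4-C9 measuring 2.03 Å in the transition structure. The guess of 2.03 Å for N4-C9 was right to the printed digit. The potential was built to copy ωB97M-V with def2-TZVPD.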